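The bonds that have to be made and broken carry their atom labels in the reaction as drawn: `C[S@@+:2]([CH2-:1])[CH2:4][CH2:6]c1ccc(C(F)(F)F)cc1>>C[S:2][CH3:1].FC(F)(F)c1ccc([CH:6]=[CH2:4])cc1`. The step drawn here, read from left to right, is an alpha',beta elimination of a free sulfonium ylide over five centres, the ylide carbon taking the beta hydrogen, giving an alkene and a sulfide. H6-C1 is the new bond; H6-C6 and C4-S2 are the ones to break. The ylide `[CH2-:1][S@+:2](C)[CH2:4][CH2:6]c1ccc(C(F)(F)F)cc1` has no net charge, but it is drawn with separated charges: S2 carries the formal plus charge and C1, bonded to it, the formal minus charge. S2 has three carbons on it, namely C1, C4 and a methyl group, and it is drawn with a defined configuration. C1 is a methylene carbon with two hydrogens. C4, also a methylene carbon, is joined to C6, and C6 carries H6, one further hydrogen and an aryl ring. That ring is a benzene ring with a trifluoromethyl group para to C6. H6 passes from C6 to C1, and C1 becomes a methyl group on S2. The sulfur product is dimethyl sulfide, `C[S:2][CH3:1]`. C4 leaves S2, and C6-C4 rises to a double bond. The alkene is `[CH2:4]=[CH:6]c1ccc(C(F)(F)F)cc1`, with C4 as its methylene end and the aryl ring directly on C6. Neither product carries a formal charge. As its zero a barrier has the reactant at its lowest located minimum; every barrier here is an electronic energy at B3LYP-D3(BJ)/def2-SVP; no structure was relaxed in a solvent model: each such model acts on the gas-phase geometries as they are. In the gas phase this step's barrier is 8.9 kcal/mol; in a conductor-like polarizable continuum model of acetonitrile it is 9.5 kcal/mol: a change of +0.6 kcal/mol. Looking at all 62 counted steps of this class, the shift of the barrier has +1.2 kcal/mol as its median and +0.3 kcal/mol to +2.2 kcal/mol as the span of eight in ten; this step belongs to those counted and lies within that span. Turning to a further step of this class, to get the barrier in the conductor-like model of acetonitrile, add 1.2 kcal/mol to the one in the gas phase; the margin on that is 1.0 kcal/mol, the farthest that the span runs from its median; the margin is on the shift alone, not on how true the continuum model is; the margin of this class is larger than half of its median shift (1.0 kcal/mol against 1.2 kcal/mol): in eight of ten counted steps the barrier shifts the same way, by +0.3 kcal/mol at one end and +2.2 kcal/mol at the other, so the class gives the direction and not the size. This step's barrier by the rule is 8.9 kcal/mol plus 1.2 kcal/mol, which is 10.1 kcal/mol; the calculation in the conductor-like model of acetonitrile gives 9.5 kcal/mol, a distance of 0.6 kcal/mol, inside the margin; the barrier in the gas phase, left as it is, lies just as far from the value computed in the conductor-like model of acetonitrile, 0.6 kcal/mol. B3LYP-D3(BJ)/def2-SVP puts this step's gas-phase barrier too low: on the same geometries ωB97M-V/def2-TZVP gives 16.4 kcal/mol.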